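`[CH:9]#[N+:4][NH-:2].CC(C)C[C:3]#[CH:7]`

The ring in which the bonds change holds five atoms at the saddle point, C9, N4, N2, C3 and C7, in the step `[CH:9]#[N+:4][NH-:2].CC(C)C[C:3]#[CH:7]>>CC(C)C[c:3]1[nH:2][n:4][cH:9][cH:7]1`. As drawn, from left to right, this step is a 1,3-dipolar cycloaddition of a nitrile imine to an alkyne.

What can be read off the drawing? On the left, C9 is a terminal carbon triply bonded to N4, which carries the positive charge, while N2 carries the negative charge and a hydrogen. In the alkyne, C7 is the terminal carbon and C3 bears the isobutyl group. C9-C7 and N2-C3 are the two new bonds, so a five-membered ring closes, with the isobutyl group on C3 and the hydrogen still on N2.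

The saddle point and the minima on both sides were optimised at B3LYP-D3(BJ)/def2-SVP in the gas phase; every other level here is a single point on those geometries. What has to be known? How high is the barrier at each level, what is the reaction energy at each, and how large is each difference from the level of the optimisation?

For all that comes, unless the sentence names something else, read every energy as electronic energy at B3LYP-D3(BJ)/def2-SVP in the gas phase and every barrier as measured from the separated molecules. At the saddle point the calculation finds a 6.7 kcal/mol barrier above the separated molecules, in electronic energy at B3LYP-D3(BJ)/def2-SVP in the gas phase. One figure at one level is only one figure, and a careful reader asks for the others. What does the barrier come to when the basis set is changed and the functional kept? That single point yields a 5.3 kcal/mol barrier above the separated molecules, in electronic energy at B3LYP-D3(BJ)/6-31G(d)//B3LYP-D3(BJ)/def2-SVP in the gas phase. And with another functional? The next single point yields a 9.5 kcal/mol barrier above the separated molecules, in electronic energy at M06-2X/6-311+G(d,p)//B3LYP-D3(BJ)/def2-SVP in the gas phase. The last one brings an 11.2 kcal/mol barrier above the separated molecules, in electronic energy at M06-2X/def2-TZVP//B3LYP-D3(BJ)/def2-SVP in the gas phase.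

The far end of the path needs the same questioning. For the closed ring and the two starting molecules, the level of the optimisation has a reaction energy of -110.0 kcal/mol between the separate, relaxed molecules of the two sides, in electronic energy at B3LYP-D3(BJ)/def2-SVP in the gas phase. The first single point brings a reaction energy of -110.7 kcal/mol between the separate, relaxed molecules of the two sides, in electronic energy at B3LYP-D3(BJ)/6-31G(d)//B3LYP-D3(BJ)/def2-SVP in the gas phase. The next one brings a reaction energy of -109.8 kcal/mol between the separate, relaxed molecules of the two sides, in electronic energy at M06-2X/6-311+G(d,p)//B3LYP-D3(BJ)/def2-SVP in the gas phase. The last one brings a reaction energy of -107.7 kcal/mol between the separate, relaxed molecules of the two sides, in electronic energy at M06-2X/def2-TZVP//B3LYP-D3(BJ)/def2-SVP in the gas phase.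

Back to the barrier, then: in which direction does each single point differ from the level of the optimisation, and by how much? With B3LYP-D3(BJ)/def2-SVP as the reference, B3LYP-D3(BJ)/6-31G(d)//B3LYP-D3(BJ)/def2-SVP gives a barrier, counted from the separated molecules, that is 1.4 kcal/mol lower, in electronic energy in the gas phase. The same question goes to the next single point. With B3LYP-D3(BJ)/def2-SVP as the reference, M06-2X/6-311+G(d,p)//B3LYP-D3(BJ)/def2-SVP gives a barrier, counted from the separated molecules, that is 2.8 kcal/mol higher, in electronic energy in the gas phase. One level remains to be asked. With B3LYP-D3(BJ)/def2-SVP as the reference, M06-2X/def2-TZVP//B3LYP-D3(BJ)/def2-SVP gives a barrier, counted from the separated molecules, that is 4.5 kcal/mol higher, in electronic energy in the gas phase.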